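Read the groups at the reacting atoms in `C=C[N:5]=[N+:2]=[N-:4].CC[C:6](C)=[CH2:1]>>C=C[N:5]1[N:2]=[N:4][CH2:1][C@:6]1(C)CC` with me: a vinyl group sits on N5 of the azide, a methyl and an ethyl group sit on C6 of the alkene, and C1 is a bare methylene end. The step drawn here, read from left to right, is a 1,3-dipolar cycloaddition of an azide to an alkene.

What are you looking at on the left? Two molecules. One is vinyl azide, with a chain of three nitrogens, N5, N2 and N4, drawn with a formal plus charge on N2 and a formal minus charge on N4. The other is a branched alkene of five carbons, with its double bond between C6 and C1. And on the right? One neutral molecule, a five-membered ring of three nitrogens and two carbons, running N5, N2, N4, C1, C6 and back to N5. Which bonds are new? Two: N5-C6 forms and N4-C1 forms. Which are gone? No bond breaks outright, but N5-N2 drops to a single bond and C6-C1 drops to a single bond. The one double bond of the ring lies between N2 and N4. What has become of C6? In the product it bears four different groups, and the drawing gives that centre one definite configuration.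

The energies are electronic, in the gas phase; the two levels differ in how the energy is computed, not in the structures: the geometries are those of B3LYP-D3(BJ)/def2-SVP; by reaction energy is meant the difference between the separate, relaxed molecules of the two sides. For this step the calculation gives a reaction energy of -21.1 kcal/mol at B3LYP/def2-SVP and of -29.7 kcal/mol at B3LYP-D3(BJ)/def2-SVP: the reaction energy shifts by -8.6 kcal/mol. Among the 636 steps counted for this class, shifts run from -9.2 kcal/mol to -6.0 kcal/mol in eight cases of ten, with a median of -7.5 kcal/mol; this step, one of those counted, lies inside that span. Given a further step of the class, its reaction energy at B3LYP/def2-SVP less 7.5 kcal/mol stands for the one at B3LYP-D3(BJ)/def2-SVP, with a margin of 1.7 kcal/mol, as far as that span reaches from the median; the margin tells how well the one level can stand in for the other in this class, not how accurate either is. Worked on this step, -21.1 kcal/mol less 7.5 kcal/mol makes -28.6 kcal/mol, against -29.7 kcal/mol at B3LYP-D3(BJ)/def2-SVP, a gap of 1.1 kcal/mol, inside the margin.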